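`O=[C:5]=[CH:1]Cl.Clc1ccccc1[CH:7]=[O:8]`

What stays the same in both reactions: the aldehyde `[O:8]=[CH:7]c1ccccc1Cl`, with its carbonyl carbon C7 and oxygen O8, and a ketene partner, with its two cumulated carbons C1 and C5 and the oxygen on C5. Each reaction gives a product with a four-membered ring, drawn as `O=[C:5]1[O:8][C@H:7](c2ccccc2Cl)[C@@H:1]1Cl` and `O=[C:5]1[O:8][C@@H:7](c2ccccc2Cl)[C@H:1]1F`. Both share this bond list: C1-C7 forms, C5-O8 forms, C1-C5 drops to a single bond, C7-O8 drops to a single bond.

What changes is one group, the halogen on C1: chlorine in `O=[C:5]=[CH:1]Cl`, fluorine in `O=[C:5]=[CH:1]F`. I call these the chloro member and the fluoro member. The halogen sits directly on a reacting atom. C1 is one end of the new bond C1-C7. C5 is its neighbour. C7 and O8 belong to the aldehyde, untouched by the swap.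

Open questions for this pair. What does swapping chlorine for fluorine do to the barrier? Does anything shift at the transition state, and at which atoms? How evenly do the two new bonds move? Where does each reaction end?

Convention to keep straight: barriers are counted from the separated molecules; unless something else is named they are given in electronic energy, in the gas phase, at ωB97M-V/def2-TZVP//B3LYP-D3(BJ)/def2-SVP. In the calculation, from the fluoro member to the chloro member the barrier in electronic energy above the separated molecules at ωB97M-V/def2-TZVP//B3LYP-D3(BJ)/def2-SVP in the gas phase goes up by 5.6 kcal/mol, from 11.4 kcal/mol to 17.0 kcal/mol.

On to the two transition states. Definitions for the bond talk: by bond order is meant the Wiberg bond order in the IAO basis, by charge the IAO charge, at B3LYP-D3(BJ)/def2-SVP. Where on the path does each one stand? The transition state is early in both members.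

Which of the new bonds has come further? The halogen sits on C1, and C1-C7 is the bond to ask about, measured against C5-O8. Here the calculation finds that at the transition state of the chloro member, C1-C7 is less advanced than C5-O8. Now both members side by side: the two members are about the same in the mean share of their change in bond order that the two forming bonds have made, the charge on C7 and the charge on O8, all at the transition state.

That leaves the two ketene carbons. On the atom carrying the halogen, the charge on C1 at the transition state of the fluoro member, -0.01 e, is more positive than that at the transition state of the chloro member, -0.32 e. Its neighbour C5, the carbon that meets O8, is the next stop. At that carbon, the charge on C5 at the transition state of the chloro member, 0.44 e, is more positive than that at the transition state of the fluoro member, 0.41 e.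

How evenly do the two new bonds move in each member? The synchronicity at the transition state of the fluoro member, 0.69, is larger than that at the transition state of the chloro member, 0.62.

Now the far end of the step, the two products as drawn above. The reaction energy in electronic energy between the separate, relaxed molecules of the two sides at ωB97M-V/def2-TZVP//B3LYP-D3(BJ)/def2-SVP in the gas phase for the chloro member, -37.3 kcal/mol, is higher than that for the fluoro member, -44.2 kcal/mol.

Last line for later: the two members once more, with a second pair of barriers. The barrier in electronic energy above the separated molecules at B3LYP-D3(BJ)/def2-SVP in the gas phase for the fluoro member, 6.5 kcal/mol, is lower than that for the chloro member, 11.3 kcal/mol.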